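`CC(C)(C)[C:2]#[N+:5][CH2-:8].FC(F)(F)[C:3]#[CH:1]`

Question: in the ring closure of a nitrile ylide with an alkyne bearing a trifluoromethyl group, how does the group on C2 bear on the barrier, and what else differs among the five members?

The trifluoromethyl group sits on C3 of the alkyne `[CH:1]#[C:3]C(F)(F)F`, and C1, the other alkyne carbon, carries a hydrogen. This alkyne is the same in all five members. The ylide has a methylene end at C8, joined through N5 to C2, and C2 carries the group that varies. The tert-butyl member shows the whole change: `CC(C)(C)[C:2]#[N+:5][CH2-:8].FC(F)(F)[C:3]#[CH:1]>>CC(C)(C)[C:2]1=[N:5][CH2:8][CH:1]=[C:3]1C(F)(F)F`. Two bonds form, C2-C3 and C8-C1, while C3-C1 and C2-N5 each drop to a double bond. Each product is a five-membered ring made of C2, N5, C8, C1 and C3, with the varied group on C2 and the trifluoromethyl group on its ring neighbour C3.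

As drawn, the members fall into two groups. In `[CH2-:8][N+:5]#[C:2]C(C)(C)C` and `[CH2-:8][N+:5]#[C:2]CC` an alkyl carbon is bonded to C2: the tert-butyl group puts a quaternary carbon with three methyl groups there, the ethyl group a methylene carbon. In `[CH2-:8][N+:5]#[C:2]c1ccc([N+](=O)[O-])cc1`, `[CH2-:8][N+:5]#[C:2]c1ccccc1` and `[CH2-:8][N+:5]#[C:2]c1ccc(F)cc1` a benzene ring is bonded to C2, and the ring position opposite C2 carries a nitro group, a hydrogen or a fluorine.

From the structures alone, the forecaster reasoned that the trifluoromethyl group made the alkyne strongly electrophilic. It reasoned that the ylide would act as the electron donor. It thought that the barrier would be governed mainly by how high the donor orbital of the ylide lay. The forecaster expected that ethyl would give the lowest barrier, because an alkyl group would leave the ylide unconjugated with a high donor orbital. The forecaster judged that the tert-butyl group would be electronically similar. It expected that the size of this group on C2, beside the trifluoromethyl-bearing C3, would place the barrier above ethyl and below the aryl members. The forecaster reasoned that an aryl group would delocalize the ylide and lower the donor orbital. It also thought that the aryl group would lose conjugation on the way to the transition state, and that both effects would raise the barrier above the alkyl members. Phenyl was thought to be the reference point. The forecaster expected that the fluorine would withdraw slightly and place the 4-fluorophenyl member above phenyl. It expected that the nitro group would drain the nucleophilic terminus and put the 4-nitrophenyl member highest.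

For what comes next, unless something else is named, an energy here is an electronic energy at ωB97M-V/def2-TZVP on geometries from B3LYP-D3(BJ)/def2-SVP in the gas phase, and a barrier is counted from the complex of the two partners. On the barriers themselves, the blind forecast that the barriers would rise in the order the ethyl member, the tert-butyl member, the phenyl member, the 4-fluorophenyl member and the 4-nitrophenyl member holds as far as the calculation tells them apart: in rising order of the barrier in electronic energy above the complex of the two partners at ωB97M-V/def2-TZVP//B3LYP-D3(BJ)/def2-SVP in the gas phase: the ethyl member, 2.6 kcal/mol; the tert-butyl member, 3.9 kcal/mol, and the 4-nitrophenyl member, 4.3 kcal/mol, and the phenyl member, 4.4 kcal/mol, and the 4-fluorophenyl member, 4.5 kcal/mol, about the same. The series covers a range of 1.9 kcal/mol between the lowest and the highest value of the barrier in electronic energy above the complex of the two partners at ωB97M-V/def2-TZVP//B3LYP-D3(BJ)/def2-SVP in the gas phase in the series.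

The next quantity is the reaction energy of the ring closure. In rising order of the reaction energy in electronic energy between the minima at the two ends of the path at ωB97M-V/def2-TZVP//B3LYP-D3(BJ)/def2-SVP in the gas phase: the ethyl member, -102.0 kcal/mol; the 4-nitrophenyl member, -99.2 kcal/mol; the phenyl member, -98.1 kcal/mol, and the 4-fluorophenyl member, -97.9 kcal/mol, and the tert-butyl member, -97.7 kcal/mol, about the same.

Turning to the saddle point, the question is how far apart the reacting atoms stand. For the bond closing at the methylene end, in rising order of the length of C8-C1 at the transition state: the phenyl member, 2.52 Å, and the 4-fluorophenyl member, 2.53 Å, and the 4-nitrophenyl member, 2.54 Å, and the tert-butyl member, 2.54 Å, about the same; the ethyl member, 2.69 Å. In the alkyl pair, C2-C3 at the transition state of the ethyl member, 2.45 Å, is shorter than C8-C1, 2.69 Å, and C2-C3 at the transition state of the tert-butyl member, 2.53 Å, and C8-C1, 2.54 Å, are about the same. Among the aryl members, C2-C3 at the transition state of the 4-nitrophenyl member, 2.47 Å, is shorter than C8-C1, 2.54 Å. Then C2-C3 at the transition state of the phenyl member, 2.51 Å, and C8-C1, 2.52 Å, are about the same, and C2-C3 at the transition state of the 4-fluorophenyl member, 2.50 Å, and C8-C1, 2.53 Å, are about the same.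

How far the bonds have come is a matter of bond order, and bond orders are Wiberg bond orders in the IAO basis, at B3LYP-D3(BJ)/def2-SVP. In the alkyl pair, on average the two forming bonds stand at 13% of their change in bond order at the transition state of the ethyl member, and on average the two forming bonds stand at 15% of their change in bond order at the transition state of the tert-butyl member. Among the aryl members, on average the two forming bonds stand at 16% of their change in bond order at the transition state of the 4-nitrophenyl member; on average the two forming bonds stand at 16% of their change in bond order at the transition state of the phenyl member; on average the two forming bonds stand at 16% of their change in bond order at the transition state of the 4-fluorophenyl member. The transition state is early in all five members.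

How evenly the two bonds change is the remaining quantity. The alkyl pair gives a synchronicity of 0.99 at the transition state of the ethyl member and a synchronicity of 0.93 at the transition state of the tert-butyl member. The aryl members give a synchronicity of 0.96 at the transition state of the 4-nitrophenyl member, a synchronicity of 0.94 at the transition state of the phenyl member and a synchronicity of 0.94 at the transition state of the 4-fluorophenyl member. On bond order, C8-C1 and C2-C3 are about equally far along at the transition state of the ethyl member, and C8-C1 and C2-C3 are about equally far along at the transition state of the 4-nitrophenyl member.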